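What does the transition state of `[CH2:1]=[NH+:3][CH2-:4].COC(OC)/[CH:2]=[CH:7]/C>>COC(OC)[C@H:2]1[CH2:4][NH:3][CH2:1][C@@H:7]1C` look like, and how much does it cost to reach it?

The forecaster reasoned that the left-hand molecule should be very reactive, with nothing attached to either of its carbon ends. Let us read the drawing together before we follow that thought any further.

The step drawn here, read from left to right, is a 1,3-dipolar cycloaddition of an azomethine ylide to an alkene.

Partner A is `[CH2:1]=[NH+:3][CH2-:4]`, which bears C1, N3 and C4, and partner B is `C/[CH:7]=[CH:2]/C(OC)OC`, which bears C2 and C7.

You can check the connections yourself. C1 and C4 both hang on N3, which carries the formal positive charge, while C4 carries the formal negative one. C2 and C7 share the double bond, with a methyl group on C7 and an acetal carbon bearing two methoxy groups on C2. Two bonds form, C1-C7 and C4-C2, and they close a five-membered ring that contains N3. In the product, C1-N3 and C7-C2 are drawn as single bonds.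

Now back to the forecaster's reasoning, one step at a time. The forecaster reasoned that neither group on the alkene would conjugate with the double bond; it judged partner B to be an essentially neutral alkene. The height of the climb should then depend mainly on the reactivity of partner A and on the cost of bonding to two substituted carbons.

For the two distances, the forecaster looked to the alkene. The forecaster argued that the acetal group should pull on the double bond through its two oxygens and leave C7 the more electrophilic carbon. It also thought that the small methyl group would leave C7 the easier carbon to reach. C1-C7 was therefore expected to be the shorter forming bond and C4-C2 the longer one. The forecaster reasoned that a strongly exothermic step should reach its transition state early, with long forming bonds.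

Now let us take the calculation point by point. Start with the height of the climb: unless something else is named, barriers are counted from the complex of the two partners and given in electronic energy, in the gas phase, at ωB97M-V/def2-TZVP//B3LYP-D3(BJ)/def2-SVP. The calculation gives a 3.5 kcal/mol barrier at ωB97M-V/def2-TZVP//B3LYP-D3(BJ)/def2-SVP in the gas phase, in electronic energy, above the complex of the two partners. The blind forecast of 13.0 kcal/mol for the barrier in electronic energy above the complex of the two partners at ωB97M-V/def2-TZVP//B3LYP-D3(BJ)/def2-SVP in the gas phase turned out 9.5 kcal/mol too high.

For the step as a whole, the path comes to a reaction energy of -68.0 kcal/mol at ωB97M-V/def2-TZVP//B3LYP-D3(BJ)/def2-SVP in the gas phase, in electronic energy, between the minima at the two ends of the path.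

Next, the saddle point itself, which is the endo one, its reacting atoms forming a ring of five atoms. It has a single imaginary frequency of 250i cm-1, and C1-C7 makes up 61% of the stretching of the two forming bonds in the imaginary mode. The optimised structure has a C1-C7 distance of 2.44 Å at the transition state. The forecast of 2.20 Å for C1-C7 turned out 0.24 Å too short.

The second new bond comes next, and here the same structure has a C4-C2 distance of 2.56 Å. The forecast of 2.33 Å for C4-C2 turned out 0.23 Å too short.

For comparison, the closed ring has a C1-C7 distance of 1.55 Å at the product end of the path and a C4-C2 distance of 1.57 Å.

Let us look at the electrons now, and one convention comes first: the charges are IAO charges and the bond orders are of Wiberg's kind, in the IAO basis, at B3LYP-D3(BJ)/def2-SVP. The carbon ends of partner A begin with C1 with a charge of -0.36 e at the reactant end of the path and C4 with a charge of -0.37 e. The saddle point then has C1 with a charge of -0.29 e at the transition state and C4 with a charge of -0.31 e. Between the two molecules, partner A has given up 0.13 e of charge at the transition state, and partner B has taken up 0.13 e of charge at the transition state.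

Inside partner A, the saddle point has a C1-N3 bond order of 1.35 at the transition state and an N3-C4 bond order of 1.35. Inside partner B, the calculation shows a C7-C2 bond order of 1.65.

That leaves the question of how far the new bonds have come. The bond order of C1-C7 at the transition state, 0.25, and that of C4-C2, 0.22, are about the same. C1-C7 stands at 22% of its change in bond order at the transition state, and C4-C2 stands at 20% of its change in bond order. At the transition state, C1-C7 and C4-C2 are about equally far along, with a synchronicity of 0.95 at the transition state. Along the path the bonds change in one stage. On average the two forming bonds stand at 21% of their change in bond order at the transition state. The blind forecast that the transition state would be early holds: the saddle point is early.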